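Shown `n1(C)nc([c:2](c(N)c1=O)[CH:1]=[CH2:7])C1CCCC1.C[C:5](C)C>>[CH2:7]([CH:1][c:2]1c(N)c(=O)n(nc1C1CCCC1)C)[C:5](C)(C)C`, the forecaster reasoned that the step should be exothermic because a carbon-carbon single bond replaces a pi bond. In kind, the step is an addition of a carbon radical to the methylene end of a vinyl arene. What does that allow one to say about the transition state? The forecaster concluded that it should be early, with a long forming bond and little stretching at the alkene.

What has to be known about the partners before a barrier can be named? The forecaster judged the tert-butyl radical to be strongly nucleophilic, with a high-lying singly occupied orbital. The forecaster expected the ring to be electron-poor because of its carbonyl group and ring nitrogens, and that should lower the alkene acceptor orbital and favour attack. The amino group was thought to offset this only partly.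

And the neighbours of the vinyl group? The forecaster assumed that they would twist it out of the ring plane. The developing radical at C1 would then gain less ring delocalisation, and the usual styrene-like benefit should be partly lost. Attack at the terminal C7 was expected to cost little, though the three methyl groups of the radical should impose some repulsion. The forecaster reasoned that contact between the partners would be partly given up at the transition state, and that this should add to the barrier.

How high is that barrier, then? Barriers count from the complex of both partners, in gas-phase electronic energy. The origin of energies and structures is a neural network potential, OrbMol v2. The calculation arrives at a barrier that comes to 7.6 kcal/mol. The blind forecast of 6.0 kcal/mol for the barrier proved 1.6 kcal/mol too low. What does the whole step release? Next comes a reaction energy that comes to -26.0 kcal/mol between the minima at either end. The barrier counts from one arrangement and conformer of the partners, and a lower one is not ruled out.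

Energies alone leave the geometry open, so what do the bonds look like? For C7-C1, the three structures show C7-C1 measuring 1.33 Å at the start of the path, a C7-C1 distance of 1.36 Å in the transition structure and a C7-C1 distance of 1.50 Å at the path's end. For C1-C2, the same three structures show C1-C2 at 1.47 Å at the path's start, a C1-C2 distance of 1.47 Å in the transition state and a C1-C2 distance of 1.39 Å at the product end. That leaves the new bond. The product has C7-C5 measuring 1.54 Å at the path's end, and the saddle point has C7-C5 at 2.29 Å at the transition state. The forecast of 2.33 Å for C7-C5 ended up 0.04 Å too long. The potential mimics ωB97M-V/def2-TZVPD.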